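Bonds to sort out, reading `c1cc(-c2cn[c:2]([N:1]=[N+:8]=[N-:4])[n:9]c2)ccn1>>c1cc(-c2cn[c:2]3[n:1][n:8][n:4][n:9]3c2)ccn1` from left to right: N9-N4 forms as a new bond, no bond breaks outright, and C2-N1 and N8-N4 stay in place and end up inside the new ring. N9 is the ring nitrogen next to C2, N1 is the azide nitrogen on C2, N8 is the central azide nitrogen, and N4 is the terminal one. The drawn product has a five-membered ring fused to the six-membered ring that carried the azide. The pyridyl group keeps its place on that six-membered ring.

The step drawn here, read from left to right, is an azide-tetrazole ring closure.

For these notes, the saddle point and the minima on both sides were optimised at B3LYP-D3(BJ)/def2-SVP in gas phase. Every other level here is a single point on those same structures. Three things stay open. How high is the barrier at each level? What does each level give for the energy between the two sides? And how far does each barrier lie from the figure at the level of the geometry?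

Convention for everything below: barriers are counted from the reactant at its lowest located minimum; unless something else is named they are given in electronic energy, in the gas phase, at B3LYP-D3(BJ)/def2-SVP. For the step itself the calculation gives a barrier of 25.1 kcal/mol in electronic energy above the reactant at its lowest located minimum at B3LYP-D3(BJ)/def2-SVP in the gas phase. Now the single points, one functional after another, and within a functional one basis set after another. The first of them yields a barrier of 25.3 kcal/mol in electronic energy above the reactant at its lowest located minimum at PBE0-D3(BJ)/def2-SVP//B3LYP-D3(BJ)/def2-SVP in the gas phase. Its partner with the other basis set comes to a barrier of 24.2 kcal/mol in electronic energy above the reactant at its lowest located minimum at PBE0-D3(BJ)/def2-TZVP//B3LYP-D3(BJ)/def2-SVP in the gas phase. The next pair opens with a barrier of 25.5 kcal/mol in electronic energy above the reactant at its lowest located minimum at M06-2X/6-31G(d)//B3LYP-D3(BJ)/def2-SVP in the gas phase. Its second member arrives at a barrier of 26.9 kcal/mol in electronic energy above the reactant at its lowest located minimum at M06-2X/6-311+G(d,p)//B3LYP-D3(BJ)/def2-SVP in the gas phase. The remaining single point stands alone, with a barrier of 26.2 kcal/mol in electronic energy above the reactant at its lowest located minimum at ωB97X-D/def2-TZVP//B3LYP-D3(BJ)/def2-SVP in the gas phase.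

Now the two ends of the step, walking through the levels in the same order. The level of the geometry has a reaction energy of 6.9 kcal/mol in electronic energy between the separate, relaxed molecules of the two sides at B3LYP-D3(BJ)/def2-SVP in the gas phase. The first single point comes to a reaction energy of 2.8 kcal/mol in electronic energy between the separate, relaxed molecules of the two sides at PBE0-D3(BJ)/def2-SVP//B3LYP-D3(BJ)/def2-SVP in the gas phase. Its partner gives a reaction energy of 1.4 kcal/mol in electronic energy between the separate, relaxed molecules of the two sides at PBE0-D3(BJ)/def2-TZVP//B3LYP-D3(BJ)/def2-SVP in the gas phase. The next pair starts from a reaction energy of 1.1 kcal/mol in electronic energy between the separate, relaxed molecules of the two sides at M06-2X/6-31G(d)//B3LYP-D3(BJ)/def2-SVP in the gas phase. Its second member yields a reaction energy of 3.5 kcal/mol in electronic energy between the separate, relaxed molecules of the two sides at M06-2X/6-311+G(d,p)//B3LYP-D3(BJ)/def2-SVP in the gas phase. The list closes with a reaction energy of 2.9 kcal/mol in electronic energy between the separate, relaxed molecules of the two sides at ωB97X-D/def2-TZVP//B3LYP-D3(BJ)/def2-SVP in the gas phase.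

Back to the barrier, this time as distances from the level of the geometry, in that order again.

Set against B3LYP-D3(BJ)/def2-SVP, PBE0-D3(BJ)/def2-SVP//B3LYP-D3(BJ)/def2-SVP moves the barrier, counted from the reactant at its lowest located minimum, by 0.2 kcal/mol, which counts as about the same, both in electronic energy in the gas phase. With the other basis set, set against B3LYP-D3(BJ)/def2-SVP, PBE0-D3(BJ)/def2-TZVP//B3LYP-D3(BJ)/def2-SVP moves the barrier, counted from the reactant at its lowest located minimum, by 0.9 kcal/mol, which counts as about the same, both in electronic energy in the gas phase. On to the next pair: set against B3LYP-D3(BJ)/def2-SVP, M06-2X/6-31G(d)//B3LYP-D3(BJ)/def2-SVP moves the barrier, counted from the reactant at its lowest located minimum, by 0.4 kcal/mol, which counts as about the same, both in electronic energy in the gas phase. For its second member, set against B3LYP-D3(BJ)/def2-SVP, M06-2X/6-311+G(d,p)//B3LYP-D3(BJ)/def2-SVP raises the barrier, counted from the reactant at its lowest located minimum, by 1.8 kcal/mol, both in electronic energy in the gas phase.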